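Groups on the reacting atoms, straight off the drawing of `CC(C)(N)[CH:2]([OH:7])[CH:9]=[O:4]>>CC(C)(N)[C:2](=[O:7])[CH2:9][OH:4]`: C2 carries a hydrogen, H2, and a hydroxyl group, O7 with H7, and its neighbour C9 is an aldehyde carbon, double-bonded to O4.

The class of this step gathers steps that start from one molecule, drawn from two public data sets and recomputed at one level, in each of which, as here, a carbon-hydrogen bond forms, a hydrogen-oxygen bond forms, a carbon-hydrogen bond breaks, a hydrogen-oxygen bond breaks, a carbon-oxygen single bond becomes a double bond and a carbon-oxygen double bond becomes a single bond. The sorting looks at the changing bonds and at which of them share an atom, at nothing beyond in the molecule; the members hold up to 10 non-hydrogen atoms.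

The reactant is a hydroxy aldehyde. The remaining bond at C2 goes to a carbon bearing two methyl groups and an amino group, a carbon with no hydrogen on it. C9 bears one hydrogen of its own. Four different groups stand on C2, and the drawing gives no configuration there. Two hydrogens change partners. H2 is bonded to C2 in the reactant and to C9 in the product: C2-H2 breaks, C9-H2 forms. H7 is bonded to O7 in the reactant and to O4 in the product: O7-H7 breaks, O4-H7 forms. Between carbon and oxygen, C2-O7 rises to a double bond and C9-O4 drops to a single bond. The product is a hydroxy ketone, with C2 as the ketone carbon and O7 as its oxygen, and with C9 now bearing two hydrogens and the hydroxyl group on O4. At the saddle point the reacting atoms form a ring of six atoms.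

The two barriers told here count from the minimum at the reactant end of the path; in this class one molecule passes through the saddle point; all at B3LYP-D3(BJ)/def2-SVP, geometries and harmonic frequencies too, as an ideal gas at 298.15 K and 1 atm. To the electronic barrier are added the changes in zero-point energy and thermal enthalpy and the entropy term, which is minus the temperature times the change in entropy. The electronic barrier of this step, 39.2 kcal/mol, becomes 36.1 kcal/mol in free energy: the correction amounts to -3.1 kcal/mol. Among 76 steps of this class the correction runs from -4.3 kcal/mol to -2.5 kcal/mol in four cases of five, with -3.2 kcal/mol as its median; the step told here lies inside that range. The rule to carry over: electronic barrier less 3.2 kcal/mol gives the barrier in free energy, within 1.1 kcal/mol for at least four in five counted steps. On this step the rule predicts 36.0 kcal/mol, the calculation finds 36.1 kcal/mol, 0.1 kcal/mol away, inside the margin.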